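`FC(F)(F)[C:3]1=[C:8](c2ccccc2)[CH2:5][C:2](=[O:1])[CH2:4]1>>[O+:1]#[C-:2].FC(F)(F)[C:3]([C:8](c1ccccc1)=[CH2:5])=[CH2:4]`

`CCC(=O)[C:3]1=[C:8](c2ccccc2)[CH2:5][C:2](=[O:1])[CH2:4]1>>CCC(=O)[C:3]([C:8](c1ccccc1)=[CH2:5])=[CH2:4].[C-:2]#[O+:1]`

Read from left to right, both reactions drawn here are of one class: each is a cheletropic loss of carbon monoxide from a cyclic ketone to a diene.

The single change between the two structures is the group on C3: a trifluoromethyl group in the trifluoromethyl member, and a propanoyl group, bonded through its carbonyl carbon, in the propanoyl member. The rest of the drawing is shared. Each starting material is a five-membered cyclic ketone with one double bond in the ring. C2 carries the ketone oxygen O1 and sits between two methylene carbons, C4 and C5. C4 is bonded to C3, C5 is bonded to C8, and C3 and C8 are joined by the ring double bond. A phenyl group stands on C8.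

In both reactions, C5-C2 and C4-C2 break, and C2 leaves with O1 as carbon monoxide. As drawn, C2-O1 goes from a double bond to a triple bond. In the same step, C3-C4 rises to a double bond, C5-C8 rises to a double bond, and C8-C3 drops to a single bond. C3 keeps all its neighbours, and it stands next to C4, one of the two carbons that lose their bond to C2. The ring is gone in the products: carbon monoxide and an open-chain diene, with C4 and C5 as its two methylene ends. The carbonyl of the propanoyl group is drawn unchanged in its diene.

The geometries come from B3LYP-D3(BJ)/def2-SVP for both levels; for either member a barrier is the height above the reactant at its lowest located minimum; at 1.0 kcal/mol or less a gap counts as too close to call; the kind of energy and the medium stay the same throughout: electronic energy, in the gas phase.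

At B3LYP/def2-SVP, the trifluoromethyl member has a barrier of 57.3 kcal/mol and the propanoyl member one of 55.8 kcal/mol: the propanoyl member has the lower barrier, by 1.5 kcal/mol.

At B3LYP-D3(BJ)/def2-SVP the barrier is 55.6 kcal/mol for the trifluoromethyl member and 53.5 kcal/mol for the propanoyl member; the propanoyl member's is the lower by 2.1 kcal/mol.

The trifluoromethyl member's barrier moves by -1.7 kcal/mol from B3LYP/def2-SVP to B3LYP-D3(BJ)/def2-SVP, the propanoyl member's by -2.3 kcal/mol; with its sign, as the propanoyl member's barrier less the trifluoromethyl member's, the gap reads -1.5 kcal/mol and then -2.1 kcal/mol: a move of 0.6 kcal/mol.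

Taking the counted pairs of the class together, 320 pairs of 264 reactions, a barrier's move has a median size of 1.0 kcal/mol, a gap's move one of 0.3 kcal/mol, and eight of ten gaps move by no more than 0.6 kcal/mol; 129 of the pairs have a gap that is called at B3LYP/def2-SVP: at B3LYP-D3(BJ)/def2-SVP the order is kept in 110 of these, turned round in none and too close to call in 19; this pair is among those counted.

When a further pair of the class is taken up, take the gap at B3LYP/def2-SVP as the estimate of the gap at B3LYP-D3(BJ)/def2-SVP, usually to within 0.6 kcal/mol; against a gap's 0.3 kcal/mol, a barrier's own median move is 1.0 kcal/mol: twice as much or more; these numbers leave aside how near either level comes to the truth.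

For this pair the gap's move is 0.6 kcal/mol: within the 0.6 kcal/mol that covers eight cases of ten; and the order stands: the lower barrier is the propanoyl member's at B3LYP/def2-SVP and at B3LYP-D3(BJ)/def2-SVP.

How often such an estimate holds was counted on some computed cases of the class; for further cases it may hold less often.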